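How high is the barrier for `COC(=O)[CH:6]=[N+:8]=[N-:5].NC(=O)[CH:3]=[CH2:2]>>COC(=O)[C@@H:6]1[N:8]=[N:5][C@@H:3](C(N)=O)[CH2:2]1`, and how far does that figure shift with the surroundings?

Let us start with the bonds. Two have to be made: C6-C2 and N5-C3. None has to break outright, but C6-N8 drops to a single bond and C2-C3 drops to a single bond. N8-N5 is drawn as a double bond on both sides of the arrow.

Now look at what carries those atoms. In the diazo compound `COC(=O)[CH:6]=[N+:8]=[N-:5]`, C6 holds one hydrogen and the methyl ester group. It is joined to a chain of two nitrogens: N8 in the middle, with a formal plus charge, and N5 at the end, with a formal minus charge. C6, N8 and N5 thus make a three-atom unit whose two ends are C6 and N5. The other partner, `[CH2:2]=[CH:3]C(N)=O`, brings a carbon-carbon double bond. C2 is its methylene end, and C3 holds one hydrogen and the primary amide group.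

Next, join the ends. C6 bonds to C2, and N5 bonds to C3, the carbon with the amide group. This places the ester group on C6 and the amide group on C3, with the methylene carbon C2 between them. Read round the ring of `COC(=O)[C@H:6]1[CH2:2][C@H:3](C(N)=O)[N:5]=[N:8]1`: C6, N8, N5, C3, C2 and back to C6, five atoms in all. Both formal charges are gone, and the double bond between N8 and N5 stands in the ring. At the saddle point on the way to this product, the reacting atoms form a ring of five atoms. That leaves your question of how high the pass is.

Each number in a solvent rests on single points at the gas-phase geometries, in electronic energy at B3LYP-D3(BJ)/def2-SVP, and is set against the gas phase; the barrier is counted from the complex of the two partners; up to 0.5 kcal/mol counts as about the same. In the calculation the step has a barrier of 17.4 kcal/mol in the gas phase. The conductor-like model lowers the barrier by 0.5 kcal/mol in acetonitrile and lowers it by 0.3 kcal/mol in toluene: both count as about the same as in the gas phase. SMD lowers the barrier by 1.0 kcal/mol in acetonitrile and lowers it by 0.6 kcal/mol in toluene. Which of the two continuum models is used, the conductor-like one or SMD, moves the barrier by no more than 0.5 kcal/mol for either solvent. The charges are IAO charges. The labelled atoms are C6, the diazo carbon bearing the ester group, N8 and N5, the nitrogens of the diazo unit, C2, the methylene end, and C3, the carbon bearing the amide group; at these atoms C6-C2 and N5-C3 form, C6-N8 and C2-C3 drop to single bonds, and N8-N5 is drawn double on both sides. At the transition state the labelled atoms bear 0.24 e less charge, signs aside, than at the reactant end of the path. Take 100 steps computed alike whose labelled atoms bear over 0.10 e less charge, signs aside, at the transition state: acetonitrile in the conductor-like model lowers the barrier in 31 of them, leaves it about the same in 36 and raises it in 33; this step is among the 36 with about the same barrier; in SMD acetonitrile lowers this step's barrier.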